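`CO[C:5]([O:2][CH2:9][C:1](C1CC1)=[CH2:6])=[S:7]`

S7-C6 is the bond to be made and O2-C9 the bond to be broken in `CO[C:5]([O:2][CH2:9][C:1](C1CC1)=[CH2:6])=[S:7]>>CO[C:5](=[O:2])[S:7][CH2:6][C:1](C1CC1)=[CH2:9]`.

The step drawn here, read from left to right, is a [3,3] rearrangement of an O-allylic thiono compound to the S-allylic thiolo compound, drawn as one step.

What is the molecule on the left? Its centre is the carbon C5, which has a double bond to the sulfur S7 and a single bond to the oxygen O2. O2 is bonded to the carbon C9, C9 is bonded to C1, and C1 has a double bond to the carbon C6.

What is the molecule on the right? Here C5 has a double bond to O2 and a single bond to S7. S7 is bonded to C6, C6 is bonded to C1, and C1 has a double bond to C9.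

Which bonds differ between the two drawings? S7-C6 is new on the product side, and O2-C9 is gone. C5-O2 rises to a double bond, while S7-C5 drops to a single bond. C9-C1 rises to a double bond, while C1-C6 drops to a single bond.

What else sits at the reacting atoms? C5 bears a methoxy group and C1 bears a cyclopropyl group. C6 and C9 are methylene carbons, each with two hydrogens.

Both levels are run on one set of geometries, from B3LYP-D3(BJ)/def2-SVP; all energies are electronic energies in the gas phase; by reaction energy is meant the difference between the reactant and the product, each at its lowest located minimum.

At B3LYP-D3(BJ)/def2-SVP this step's reaction energy is -15.1 kcal/mol; at B3LYP-D3(BJ)/def2-TZVP it is -17.1 kcal/mol; the shift is -2.0 kcal/mol.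

Within the class, over 367 counted steps, the shift has its median at -2.3 kcal/mol; -2.7 kcal/mol to -1.8 kcal/mol holds eight of ten; this step, one of those counted, lies inside that span.

For a further step of this class, the estimate of the reaction energy at B3LYP-D3(BJ)/def2-TZVP is the value at B3LYP-D3(BJ)/def2-SVP less 2.3 kcal/mol, allowing 0.5 kcal/mol, that span's farthest reach from its median; it is the shift's spread that the margin measures: how near either level comes to the true value is another matter.

On this step: -15.1 kcal/mol less 2.3 kcal/mol gives -17.4 kcal/mol; the calculation at B3LYP-D3(BJ)/def2-TZVP has -17.1 kcal/mol; the two values lie 0.3 kcal/mol apart, inside the margin; if the 2.3 kcal/mol is left out, the gap comes to 2.0 kcal/mol.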